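In `COC(=O)[CH:5]=[N+:7]=[N-:1]` the carbon C5 bears one hydrogen and the ester group and is bonded to N7, which is bonded in turn to the terminal N1. N7 carries the formal positive charge and N1 the formal negative one. In `C1CC[C:9](=[S:6])C1` the carbon C9 stands in a five-membered ring of carbon atoms and carries S6 by a double bond. The two molecules react as drawn: `COC(=O)[CH:5]=[N+:7]=[N-:1].C1CC[C:9](=[S:6])C1>>COC(=O)[C@H:5]1[N:7]=[N:1][C:9]2(CCCC2)[S:6]1`. As drawn, from left to right, this step is a 1,3-dipolar cycloaddition of a diazo compound to a thiocarbonyl group. Two bonds form, C5-S6 and N1-C9, and a ring of five atoms closes through C5, N7, N1, C9 and S6. C5-N7 drops to a single bond. S6-C9 drops to a single bond as well. C9 then stands in two rings.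

How high is the saddle point between these two sides? What happens to that height from one kind of energy to the next, and what changes with the starting point of the count? Unless something else is named, an energy here is an electronic energy at ωB97M-V/def2-TZVP on geometries from B3LYP-D3(BJ)/def2-SVP in the gas phase, and a barrier is counted from the separated molecules. For this saddle point the calculation gives an 11.6 kcal/mol barrier in electronic energy above the separated molecules at ωB97M-V/def2-TZVP//B3LYP-D3(BJ)/def2-SVP in the gas phase. That bare electronic value opens a series of numbers for one and the same saddle point.

Zero-point energy is the vibrational energy that a molecule retains even in its lowest vibrational state. With that term included, the step has a 12.9 kcal/mol barrier in electronic energy with zero-point energy above the separated molecules at ωB97M-V/def2-TZVP//B3LYP-D3(BJ)/def2-SVP in the gas phase. Enthalpy is the next kind, with a 12.5 kcal/mol barrier in enthalpy above the separated molecules at ωB97M-V/def2-TZVP//B3LYP-D3(BJ)/def2-SVP in the gas phase. Free energy comes next, and the step carries a 25.3 kcal/mol barrier in free energy (harmonic, 1 atm) above the separated molecules at ωB97M-V/def2-TZVP//B3LYP-D3(BJ)/def2-SVP in the gas phase. The treatment of the low modes is a further choice, and it brings a 26.2 kcal/mol barrier in free energy (low modes after Grimme, 1 atm) above the separated molecules at ωB97M-V/def2-TZVP//B3LYP-D3(BJ)/def2-SVP in the gas phase. The standard state is the last choice in the series. With the other standard state, the step has a 23.4 kcal/mol barrier in free energy (harmonic, 1 M) above the separated molecules at ωB97M-V/def2-TZVP//B3LYP-D3(BJ)/def2-SVP in the gas phase. The low-mode treatment under that standard state brings a 24.3 kcal/mol barrier in free energy (low modes after Grimme, 1 M) above the separated molecules at ωB97M-V/def2-TZVP//B3LYP-D3(BJ)/def2-SVP in the gas phase.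

All of these values start from the separated molecules. The two partners also form a complex, and this minimum at the reactant end of the path is a second starting point. Counted from it, the step has an 18.9 kcal/mol barrier in electronic energy above the complex of the two partners at ωB97M-V/def2-TZVP//B3LYP-D3(BJ)/def2-SVP in the gas phase. The free-energy counterpart from the complex is a 20.9 kcal/mol barrier in free energy (harmonic, 1 M) above the complex of the two partners at ωB97M-V/def2-TZVP//B3LYP-D3(BJ)/def2-SVP in the gas phase. How far apart do the two zeros lie? Counted from the complex of the two partners the barrier in electronic energy at B3LYP-D3(BJ)/def2-SVP in the gas phase is 10.8 kcal/mol higher than counted from the separated molecules. Keep basis-set superposition in mind: with a double-zeta basis, partners that sit close use each other's basis functions, so the complex and the saddle point both come out a few kcal/mol too low relative to the separated molecules.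

Where does the path lead once the ring has closed? The path ends with a reaction energy of -11.5 kcal/mol in electronic energy between the minima at the two ends of the path at B3LYP-D3(BJ)/def2-SVP in the gas phase. The step has a reaction energy of -19.5 kcal/mol in electronic energy between the minima at the two ends of the path at ωB97M-V/def2-TZVP//B3LYP-D3(BJ)/def2-SVP in the gas phase.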